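The reactant end of the path holds two molecules with every bond still as drawn, and the whole step reads `COC(=O)[C:4](C)=[N+:9]=[N-:2].C1CC1[N:6]=[CH2:8]>>COC(=O)[C@:4]1(C)[N:9]=[N:2][N:6](C2CC2)[CH2:8]1`. The step drawn here, read from left to right, is a 1,3-dipolar cycloaddition of a diazo compound to an imine. In the diazo compound, C4 carries a methyl group and a methyl ester group and is doubly bonded to N9, which bears the formal positive charge. N9 is in turn doubly bonded to the terminal atom N2, which bears the formal negative charge. In the imine, the methylene carbon C8 is doubly bonded to N6, and N6 carries a cyclopropyl ring. Two bonds form, C4-C8 and N2-N6, and they close a five-membered ring of C4, N9, N2, N6 and C8. C4-N9 drops to a single bond and C8-N6 drops to a single bond, while N9-N2 is drawn double on both sides. In the drawn product, C4 bears the methyl group, the ester group, N9 and C8, and N6 bears the cyclopropyl ring, N2 and C8.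

Following the path calls for energies and bond orders. The setting, unless another is named: electronic energy, B3LYP-D3(BJ)/def2-SVP, the gas phase, with a barrier measured from the complex of the two partners. The bond orders are of Wiberg's kind, in the IAO basis. The atoms to look at are C4 and C8 on one side and N2 and N6 on the other. The point at 24% of the stretch of the path in which the bonds change has an electronic energy at B3LYP-D3(BJ)/def2-SVP in the gas phase of 21.9 kcal/mol above the complex of the two partners, with 2.23 Å for C4-C8 (bond order 0.26), 2.25 Å for N2-N6 (0.19). Where does the transition state for the closure of C4-C8 and N2-N6 lie? The transition state lies at 35% of the stretch of the path in which the bonds change. How high is the barrier to forming C4-C8 and N2-N6? The calculation gives a 24.6 kcal/mol barrier at B3LYP-D3(BJ)/def2-SVP in the gas phase, in electronic energy, above the complex of the two partners. Beside it stands a 25.4 kcal/mol barrier at ωB97M-V/def2-TZVP//B3LYP-D3(BJ)/def2-SVP in the gas phase, in electronic energy, above the complex of the two partners. The carbonyl group on C4 is s-trans at the transition state, its oxygen lying on the side of its bond to C4 away from the double bond C4-N9, and the reacting atoms form a ring of five atoms. How far have C4-C8 and N2-N6 come on their way at this saddle point? Early or late is judged here by the bond orders: on average the two forming bonds have come 39% of their way at the transition state (early under 40%, late over 60%), which makes it early; the place on the way, in per cent of the stretch, is a second measure. Along the path the bonds change in one stage. C4-C8 and N2-N6 are the bonds to read once more. The point at 74% of the stretch of the path in which the bonds change has an electronic energy at B3LYP-D3(BJ)/def2-SVP in the gas phase of 0.6 kcal/mol above the complex of the two partners, with 1.58 Å for C4-C8 (bond order 0.94), 1.59 Å for N2-N6 (0.90). From the point at 74% of that stretch the energy has 14.2 kcal/mol yet to fall to the minimum at the product end of the path. The step has a reaction energy of -13.6 kcal/mol at B3LYP-D3(BJ)/def2-SVP in the gas phase, in electronic energy, between the minima at the two ends of the path.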